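`N#Cc1ccc(/[CH:2]=[CH:7]/[CH:9]=[CH:5]\[CH:4]=[CH2:1])cc1`

One new bond has to be made: C1-C2 forms, joining the methylene end of the chain to the carbon that carries the aryl group. Nothing is broken outright. C1-C4 drops to a single bond, C5-C9 drops to a single bond, and C7-C2 drops to a single bond. In exchange, C4-C5 rises to a double bond and C9-C7 rises to a double bond.

What do the drawn structures say about the two sides? The reactant `N#Cc1ccc(/[CH:2]=[CH:7]/[CH:9]=[CH:5]\[CH:4]=[CH2:1])cc1` is an open chain of six carbons with three double bonds, attached through C2 to a benzene ring that bears a cyano group opposite the chain. The product `N#Cc1ccc([C@@H:2]2[CH2:1][CH:4]=[CH:5][CH:9]=[CH:7]2)cc1` holds those same six carbons in a six-membered ring with two double bonds; C1 is now a saturated methylene carbon and C2 a saturated carbon with a stereocentre. The benzene ring and the cyano group are drawn alike on both sides.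

Where do the geometries come from? The saddle point and the minima on either side of it were optimised at B3LYP-D3(BJ)/def2-SVP in the gas phase. Every other level named below enters as a single point on those structures.

What convention do the energies use? A short statement is needed before any of them is read: unless something else is named, an energy here is an electronic energy at B3LYP-D3(BJ)/def2-SVP in the gas phase, and a barrier is counted from the reactant at its lowest located minimum.

How high is the barrier for closing C1-C2, and what does each of the levels make of it? For this ring closure, with the saddle point and the minima on both sides kept as optimised at B3LYP-D3(BJ)/def2-SVP, the barrier in electronic energy above the reactant at its lowest located minimum in the gas phase comes to 28.1 kcal/mol at B3LYP-D3(BJ)/def2-SVP, 31.2 kcal/mol at B3LYP/def2-SVP, 26.6 kcal/mol at PBE0-D3(BJ)/def2-SVP and 28.7 kcal/mol at ωB97X-D/def2-SVP.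

What part of the number at the geometry's own level belongs to the dispersion term? Here the calculation has a separate entry: at B3LYP-D3(BJ)/def2-SVP, in electronic energy, the D3(BJ) dispersion term lowers the barrier, counted from the reactant at its lowest located minimum, by 3.2 kcal/mol.

What does the ring closure return in energy once C1-C2 is made? At the geometry's own level the computed result is a -10.2 kcal/mol reaction energy in electronic energy between the separate, relaxed molecules of the two sides at B3LYP-D3(BJ)/def2-SVP in the gas phase. With the dispersion term left out, the same pair of minima shows a -5.9 kcal/mol reaction energy in electronic energy between the separate, relaxed molecules of the two sides at B3LYP/def2-SVP//B3LYP-D3(BJ)/def2-SVP in the gas phase. The next level in the series yields a -16.0 kcal/mol reaction energy in electronic energy between the separate, relaxed molecules of the two sides at PBE0-D3(BJ)/def2-SVP//B3LYP-D3(BJ)/def2-SVP in the gas phase. The remaining one comes to a -17.7 kcal/mol reaction energy in electronic energy between the separate, relaxed molecules of the two sides at ωB97X-D/def2-SVP//B3LYP-D3(BJ)/def2-SVP in the gas phase.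

How does the barrier at each of the other two dispersion-corrected levels stand against the one at the geometry's own level? Taking them in the order already used, set against B3LYP-D3(BJ)/def2-SVP, PBE0-D3(BJ)/def2-SVP//B3LYP-D3(BJ)/def2-SVP lowers the barrier, counted from the reactant at its lowest located minimum, by 1.4 kcal/mol, both in electronic energy in the gas phase. For the remaining level, set against B3LYP-D3(BJ)/def2-SVP, ωB97X-D/def2-SVP//B3LYP-D3(BJ)/def2-SVP moves the barrier, counted from the reactant at its lowest located minimum, by 0.6 kcal/mol, which counts as about the same, both in electronic energy in the gas phase.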